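At the reactant end of the path I have two partners on the page, `CC(C)/C=[S+]/[O-]` and `C#CC(C)C`. Written out with labels on the reacting atoms, the step is `CC(C)/[CH:2]=[S+:8]/[O-:6].CC(C)[C:3]#[CH:1]>>CC(C)[C@@H:2]1[S:8][O:6][CH:1]=[C:3]1C(C)C`. The step drawn here, read from left to right, is a 1,3-dipolar cycloaddition of a sulfine (a thiocarbonyl oxide) to an alkyne.

Take the first partner. C2 carries an isopropyl group and one hydrogen and is double-bonded to S8. S8 bears a formal positive charge, and O6, attached to S8, bears a formal negative charge. Now the second partner. C3 carries the other isopropyl group and is triple-bonded to C1, the end carbon with its hydrogen.

The product as drawn is `CC(C)[C:3]1=[CH:1][O:6][S:8][C@H:2]1C(C)C`. Its ring holds five atoms: C2, S8, O6, C1 and C3. Two bonds form, C2-C3 and O6-C1. C2-S8 drops to a single bond. C3-C1 goes from a triple bond to a double bond, the one double bond in the ring. Both isopropyl groups stay where they were, on C2 and C3.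

What I want from the calculation is plain: how high the climb is, where the transition state lies, and whether the two new bonds come in as a pair or one by one. To put numbers on that I need the ground rules. What follows is electronic energy at B3LYP-D3(BJ)/def2-SVP in the gas phase wherever nothing else is named, with each barrier counted from the complex of the two partners. The charges are IAO charges and the bond orders are of Wiberg's kind, in the IAO basis.

Look at the gap between C2 and C3 and the gap between O6 and C1: 2% into the stretch of the path in which the bonds change, the electronic energy at B3LYP-D3(BJ)/def2-SVP in the gas phase stands at 10.4 kcal/mol above the complex of the two partners; C2-C3 is 2.67 Å long (bond order 0.06), O6-C1 is 2.49 Å long (0.07).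

How high is the climb? The calculation gives a 19.4 kcal/mol barrier in electronic energy above the complex of the two partners at B3LYP-D3(BJ)/def2-SVP in the gas phase. Right beside it stands a 27.0 kcal/mol barrier in electronic energy above the complex of the two partners at ωB97M-V/def2-TZVP//B3LYP-D3(BJ)/def2-SVP in the gas phase.

Where does the transition state lie? The transition state lies at 39% of the stretch of the path in which the bonds change.

Do C2-C3 and O6-C1 change together or one after the other? Along the path C2-C3 and O6-C1 change together. Along the path the bonds change in one stage.

Back to C2 with C3 and O6 with C1: 76% into the stretch of the path in which the bonds change, the electronic energy at B3LYP-D3(BJ)/def2-SVP in the gas phase stands at 8.7 kcal/mol below the complex of the two partners; C2-C3 is 1.87 Å long (bond order 0.83), O6-C1 is 1.68 Å long (0.84).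

The point at 76% of that stretch is not the path's end: its energy stands 49.4 kcal/mol above the minimum at the product end of the path. The step has a -58.1 kcal/mol reaction energy in electronic energy between the minima at the two ends of the path at B3LYP-D3(BJ)/def2-SVP in the gas phase. Oxidised sulfur needs a larger basis than def2-SVP. With the geometries unchanged, a better level, ωB97M-V/def2-TZVP, gives this step a reaction energy of -47.9 kcal/mol.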